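`c12[c:5]([NH:3][C:1](=[O:4])[c:6]3[n:8]cccn3)[cH:2]ccc1ccc(n2)C`

A: Start at the bond C1-N3 in `c12[c:5]([NH:3][C:1](=[O:4])[c:6]3[n:8]cccn3)[cH:2]ccc1ccc(n2)C`. The motion is a turn about the bond from carbon to nitrogen of an N-aryl amide. C1 holds the carbonyl oxygen O4 and, through C6, a pyrimidine ring. N3 holds H3 and, through C5, a quinoline ring system with a methyl group on the ring that contains its nitrogen. C5 is bonded to C2 and to a ring-fusion carbon, and that fusion carbon is bonded to the quinoline nitrogen, which places that nitrogen beside N3.

B: Where do the geometries and energies in this walk come from?

A: OrbMol v2 (a neural network potential) supplied both energies and geometries.

B: The drawing leaves the shape open, and start and end look alike on paper. What actually differs between them around the carbonyl?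

A: C5 and H3 trade places: C5 is on the side of O4 in the starting form, H3 in the final form.

B: N8 is bonded to C6 in the pyrimidine ring, and H3 sits on N3. Does H3 stay within reach of N8 once the bond turns?

A: H3···N8 is 2.2 Å in the starting form, 3.6 Å at the top of the barrier and 3.8 Å in the final form.

B: Would the bond that turns stretch halfway round, and does the carbonyl feel it?

A: C1-N3 is 1.36 Å in the starting form, 1.43 Å at the top of the barrier and 1.37 Å in the final form. C1-O4 goes from 1.21 Å through 1.20 Å at the top of the barrier to 1.21 Å.

B: How do the torsions run along the way?

A: In the starting form the dihedral angle O4-C1-N3-H3 is about 180°, at the top of the barrier 69°, in the final form about 15°. At the top of the barrier the torsion angle O4-C1-N3-C5 comes to -65°; it is about 0° in the starting form and about 180° in the final form. At the top of the barrier both groups on N3 lean toward O4, one on each face of the carbonyl plane.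

B: Does N3 stay flat through all this, or does it fold?

A: At the top of the barrier the total of the bond angles around N3 comes to about 345°; it is 360° in the starting form and 358° in the final form.

B: Do the ring systems hold still while the amide turns, or do they join in?

A: The group joined through C5-N3 turns as well: the twist about C5-N3 (zero when flat) goes from about 0° in the starting form to about 35° at the top of the barrier and to about 35° in the final form. The group joined through C1-C6 turns as well: the departure from flat about C1-C6 is about 0° in the starting form, about 40° at the top of the barrier and about 70° in the final form.

B: How far do these figures carry, given their origin?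

A: OrbMol v2 imitates ωB97M-V with def2-TZVPD.

B: What does the whole turn cost, then, and where does it end up?

A: The zero is the starting form, with gas-phase electronic energy. The turn costs a 21.1 kcal/mol barrier. The barrier rests on one initial conformer. Counted from the start, the final form is 7.4 kcal/mol higher. That leaves a barrier of 13.7 kcal/mol for the way back.

B: Is there another way over the top, with N3 turned inside out?

A: Only one of the two ways over the top was calculated.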